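Whichever way these two molecules meet, the starting point is the same: the diazo compound `C[C:1](C)=[N+:4]=[N-:9]` and the alkene `[CH2:5]=[C:2](C)CO`. In the diazo compound, C1 carries two methyl groups and is bonded to N4, and N4 is bonded to the end nitrogen N9. In the alkene, C2 carries a methyl group and a hydroxymethyl group, and its double bond runs to the methylene end, C5. Any chemist drawing this pair on a pad reaches for the same shape: the three atoms of the diazo unit span the two carbons of the double bond, and the product is a ring of five atoms, C1, N4, N9 and the two alkene carbons. The ring keeps a nitrogen-nitrogen double bond. On both paths C2-C5 drops to a single bond, and C1-N4 drops to a single bond as well. The methyl groups and the hydroxymethyl group ride along: no bond to them changes.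

What differs is the orientation, which end of the alkene goes to which end of the diazo unit. Two new bonds form either way, and only the pairing differs. On the substituted carbon at carbon path, C1-C2 and N9-C5 form: `C[C:1](C)=[N+:4]=[N-:9].C[C:2](CO)=[CH2:5]>>C[C:1]1(C)[N:4]=[N:9][CH2:5][C@:2]1(C)CO`. Its product, `C[C:1]1(C)[N:4]=[N:9][CH2:5][C@:2]1(C)CO`, has C1 and C2 bonded to each other in the ring, neither with a hydrogen on it, and the methylene C5 bonded to N9. On the substituted carbon at nitrogen path, C1-C5 and N9-C2 form: `C[C:1](C)=[N+:4]=[N-:9].C[C:2](CO)=[CH2:5]>>C[C:1]1(C)[N:4]=[N:9][C@@:2](C)(CO)[CH2:5]1`. Its product, `C[C:1]1(C)[CH2:5][C@:2](C)(CO)[N:9]=[N:4]1`, has the methylene C5 between C1 and C2, and C2 bonded straight to N9. For anyone planning a synthesis, these are two different products from one pair of starting materials. Two questions stand open. What barrier does each path come to from the same pair of molecules? And what sets the two transition states apart?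

Bond orders are Wiberg bond orders in the IAO basis and charges are IAO charges, at B3LYP-D3(BJ)/def2-SVP. With that yardstick in hand, how far has each new bond come at the transition state? Take the substituted carbon at carbon path to start with. C1-C2 stands at 35% of its change in bond order at the transition state of the substituted carbon at carbon path, and N9-C5 stands at 35% of its change in bond order. N9-C5 and C1-C2 are about equally far along at the transition state of the substituted carbon at carbon path. On the other path the same question goes to C1-C5 and N9-C2. C1-C5 stands at 35% of its change in bond order at the transition state of the substituted carbon at nitrogen path, and N9-C2 stands at 27% of its change in bond order. Where do the two transition states stand on the way from the starting molecules to the ring? The transition state is early in both paths.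

Now the heights. Unless something else is named, an energy here is an electronic energy at ωB97M-V/def2-TZVP on geometries from B3LYP-D3(BJ)/def2-SVP in the gas phase, and a barrier is counted from the separated molecules. What does each path come to? Going from the substituted carbon at nitrogen path to the substituted carbon at carbon path raises the barrier in electronic energy above the separated molecules at ωB97M-V/def2-TZVP//B3LYP-D3(BJ)/def2-SVP in the gas phase by 5.1 kcal/mol, from 11.4 kcal/mol to 16.5 kcal/mol. The substituted carbon at nitrogen path is favoured over the substituted carbon at carbon path, of the paths computed.

With both barriers in view, the next look goes to the products of the two paths. The reaction energy in electronic energy between the separate, relaxed molecules of the two sides at ωB97M-V/def2-TZVP//B3LYP-D3(BJ)/def2-SVP in the gas phase on the substituted carbon at carbon path, -40.1 kcal/mol, is higher than that on the substituted carbon at nitrogen path, -45.9 kcal/mol. A second pair of barrier figures comes from the method that built the geometries. The barrier in electronic energy above the separated molecules at B3LYP-D3(BJ)/def2-SVP in the gas phase on the substituted carbon at carbon path, 12.5 kcal/mol, is higher than that on the substituted carbon at nitrogen path, 7.2 kcal/mol.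

That leaves the charges at the two transition states, atom by atom. C1 is the diazo carbon, and it takes a new bond on both paths. The charge on C1 at the transition state of the substituted carbon at nitrogen path, 0.06 e, is more positive than that at the transition state of the substituted carbon at carbon path, 0.03 e. On the alkene, the calculation shows a charge of -0.31 e on C5 at the transition state of the substituted carbon at nitrogen path and a charge of -0.01 e on C2. Beside these stand a charge of -0.31 e on C5 at the transition state of the substituted carbon at carbon path and a charge of -0.03 e on C2. The end nitrogen N9 also takes a new bond on both paths, to C5 on one and to C2 on the other. The charge on N9 at the transition state of the substituted carbon at carbon path, -0.10 e, is more positive than that at the transition state of the substituted carbon at nitrogen path, -0.16 e. Does the charge on N9 at the transition state go along with the barrier here? In this pair the lower barrier in electronic energy above the separated molecules at ωB97M-V/def2-TZVP//B3LYP-D3(BJ)/def2-SVP in the gas phase goes with the more negative charge on N9 at the transition state.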